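The forecaster could see two drawn molecules, the list of bonds that change, and the method to be used. It could see no energy, no distance and no charge from the calculation itself.

What do the structures show? In the drawing, partner A is `[CH2:1]=[CH:6]/[CH:7]=[CH:4]/N(C)C`, which bears C1, C4, C6 and C7, and partner B is `[CH2:3]=[CH:8][N+](=O)[O-]`, which bears C3 and C8. The dimethylamino group stands on C4 and the nitro group on C8. C1 and C3 are the two unsubstituted methylene ends. The product `CN(C)[C@@H:4]1[CH:7]=[CH:6][CH2:1][CH2:3][C@@H:8]1[N+](=O)[O-]` holds a six-membered ring, in which C1-C3 and C4-C8 are new bonds. C6-C7 rises to a double bond. C1-C6, C7-C4 and C3-C8 each drop to a single bond. The path treated here is the endo one, and the reacting atoms form a ring of six atoms at the saddle point.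

Which of the two new bonds would come along sooner? The forecaster reasoned that the amino group pushes electron density through the conjugated chain to the remote end of the diene. It reasoned that the nitro group draws density away from the terminal carbon of the alkene. The forecaster concluded that these two ends should be the best pairing. It expected their bond to be quite short at the saddle point, and it expected the bond between the two substituted carbons to be still long there.

How high would the barrier be? The forecaster argued that a strong push on one side and a strong pull on the other should leave a small frontier-orbital gap, so the barrier should be low. It also expected the diene to be only slightly distorted, and it expected the saddle point to come soon along the path.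

Now the geometry of the optimised saddle point. Between the two methylene ends it has a C1-C3 distance of 2.12 Å at the transition state. On this distance, the forecast of 2.05 Å for C1-C3 is 0.07 Å shorter than the calculated value and counts as a hit.

Between the two substituted carbons the same structure has a C4-C8 distance of 2.85 Å. The forecast of 2.90 Å for C4-C8 is 0.05 Å longer than the calculated value and counts as a hit.

What moves in the imaginary mode? The saddle point has a single imaginary frequency of 304i cm-1, and of the stretching of the two forming bonds in the imaginary mode, C1-C3 makes up 94%.

How much bonding is there already? A convention is needed for that question: by bond order is meant the Wiberg bond order in the IAO basis, by charge the IAO charge, at B3LYP-D3(BJ)/def2-SVP. For the methylene ends, C1-C3 has covered 39% of the way to its product bond order at the transition state, and for the other pair, C4-C8 has covered 7% of the way to its product bond order. Over both, the two forming bonds have made 23% of their change in bond order on average. As to where the saddle point lies on the path, the blind forecast that the transition state would be early holds: this is an early transition state.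

How does charge move between the two molecules? In the computed structure partner A has given up 0.33 e of charge at the transition state. The orbital energies give a gap of 2.3 eV from the HOMO of partner A to the LUMO of partner B at B3LYP-D3(BJ)/def2-SVP.

What remains is the height of the climb. For the energies, the level is ωB97M-V/def2-TZVP//B3LYP-D3(BJ)/def2-SVP in the gas phase and the energies are given in enthalpy, unless something else is named; a barrier is counted from the separated molecules. The ring closure comes with a reaction energy of -36.9 kcal/mol in enthalpy between the separate, relaxed molecules of the two sides at ωB97M-V/def2-TZVP//B3LYP-D3(BJ)/def2-SVP in the gas phase. The saddle point stands at a barrier in enthalpy above the separated molecules at ωB97M-V/def2-TZVP//B3LYP-D3(BJ)/def2-SVP in the gas phase that comes to 7.4 kcal/mol. Against that number, the blind forecast of 6.0 kcal/mol for the barrier in enthalpy above the separated molecules at ωB97M-V/def2-TZVP//B3LYP-D3(BJ)/def2-SVP in the gas phase lies 1.4 kcal/mol under the calculated value and counts as a hit.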